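`C[S@@:7]([CH2:1][C:2](Cl)=[CH2:9])=[N:8]C(=O)C1CCCC1`

Look first at what sits on the reacting atoms. S7 carries a methyl group and C1, and it is doubly bonded to N8 as drawn. N8 bears an acyl group, a carbonyl attached to a cyclopentyl group. C1 is a methylene next to C2, C2 bears the chlorine, and C2 is doubly bonded to the terminal methylene C9. Here is the whole step: `C[S@@:7]([CH2:1][C:2](Cl)=[CH2:9])=[N:8]C(=O)C1CCCC1>>C[S:7][N:8](C(=O)C1CCCC1)[CH2:9][C:2](Cl)=[CH2:1]`. The step drawn here, read from left to right, is a [2,3] rearrangement of an allyl sulfilimine to an N-allyl sulfenamide. Which bonds change? C9-N8 forms, C1-S7 breaks, C2-C1 rises to a double bond, and C9-C2 and S7-N8 each drop to a single bond.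

What would you expect from the structures alone? The forecaster reasoned that N8 should be a strong nucleophile and that C1-S7 should be weak. It expected the acyl group to dampen N8 and to raise the barrier. The forecaster judged that a strong carbon-nitrogen bond would replace a weak carbon-sulfur bond. It expected the loss of the charge-separated sulfur-nitrogen unit to make the reaction release energy.

So how high is the climb? Before any number, the ground rules: unless something else is named, an energy here is an electronic energy at ωB97M-V/def2-TZVP on geometries from B3LYP-D3(BJ)/def2-SVP in the gas phase and a barrier is counted from the reactant at its lowest located minimum. The saddle point stands at a barrier that comes to 25.0 kcal/mol in electronic energy above the reactant at its lowest located minimum at ωB97M-V/def2-TZVP//B3LYP-D3(BJ)/def2-SVP in the gas phase. The blind forecast of 22.0 kcal/mol for the barrier in electronic energy above the reactant at its lowest located minimum at ωB97M-V/def2-TZVP//B3LYP-D3(BJ)/def2-SVP in the gas phase lies 3.0 kcal/mol under the calculated value.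

Does the number stay put when you change the kind of energy? Your first stop is a barrier that comes to 24.0 kcal/mol in electronic energy with zero-point energy above the reactant at its lowest located minimum at ωB97M-V/def2-TZVP//B3LYP-D3(BJ)/def2-SVP in the gas phase. The enthalpy of activation is the heat taken up at constant pressure in going from the reactant to the saddle point. For this step you find a barrier that comes to 23.7 kcal/mol in enthalpy above the reactant at its lowest located minimum at ωB97M-V/def2-TZVP//B3LYP-D3(BJ)/def2-SVP in the gas phase. Free energy brings a barrier that comes to 25.2 kcal/mol in free energy (harmonic, 1 atm) above the reactant at its lowest located minimum at ωB97M-V/def2-TZVP//B3LYP-D3(BJ)/def2-SVP in the gas phase. Treat the low modes differently and you have a barrier that comes to 24.6 kcal/mol in free energy (low modes after Grimme, 1 atm) above the reactant at its lowest located minimum at ωB97M-V/def2-TZVP//B3LYP-D3(BJ)/def2-SVP in the gas phase. Now change the standard state: the harmonic treatment gives a barrier that comes to 25.2 kcal/mol in free energy (harmonic, 1 M) above the reactant at its lowest located minimum at ωB97M-V/def2-TZVP//B3LYP-D3(BJ)/def2-SVP in the gas phase. The treatment of the low modes gives a barrier that comes to 24.6 kcal/mol in free energy (low modes after Grimme, 1 M) above the reactant at its lowest located minimum at ωB97M-V/def2-TZVP//B3LYP-D3(BJ)/def2-SVP in the gas phase.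

What if you keep the geometries and change the method? One set of structures, the saddle point and the minima on both sides as optimised at B3LYP-D3(BJ)/def2-SVP, gives a barrier in electronic energy above the reactant at its lowest located minimum in the gas phase of 15.4 kcal/mol at B3LYP-D3(BJ)/def2-SVP, 22.0 kcal/mol at PBE0-D3(BJ)/def2-TZVP, 24.9 kcal/mol at ωB97X-D/def2-TZVP and 25.0 kcal/mol at ωB97M-V/def2-TZVP. Now count from the level of the geometry: going from B3LYP-D3(BJ)/def2-SVP to PBE0-D3(BJ)/def2-TZVP//B3LYP-D3(BJ)/def2-SVP, in electronic energy in the gas phase, raises the barrier, counted from the reactant at its lowest located minimum, by 6.6 kcal/mol. In the same way, going from B3LYP-D3(BJ)/def2-SVP to ωB97X-D/def2-TZVP//B3LYP-D3(BJ)/def2-SVP, in electronic energy in the gas phase, raises the barrier, counted from the reactant at its lowest located minimum, by 9.5 kcal/mol.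

And a continuum solvent? Start with acetonitrile: the barrier, counted from the reactant at its lowest located minimum, moves by 0.2 kcal/mol on the way from the gas phase into a conductor-like polarizable continuum model of acetonitrile, at B3LYP-D3(BJ)/def2-SVP, in electronic energy: the two values count as about the same. With its second model, the barrier, counted from the reactant at its lowest located minimum, moves by 0.6 kcal/mol on the way from the gas phase into the SMD (solvation model based on density) continuum model of acetonitrile, at B3LYP-D3(BJ)/def2-SVP, in electronic energy: the two values count as about the same. Toluene is next: the barrier, counted from the reactant at its lowest located minimum, moves by 0.1 kcal/mol on the way from the gas phase into a conductor-like polarizable continuum model of toluene, at B3LYP-D3(BJ)/def2-SVP, in electronic energy: the two values count as about the same. Its second model completes the set: the barrier, counted from the reactant at its lowest located minimum, moves by 0.3 kcal/mol on the way from the gas phase into the SMD (solvation model based on density) continuum model of toluene, at B3LYP-D3(BJ)/def2-SVP, in electronic energy: the two values count as about the same.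

Where does the step lead? The step has a reaction energy of -20.5 kcal/mol in electronic energy between the reactant and the product, each at its lowest located minimum at ωB97M-V/def2-TZVP//B3LYP-D3(BJ)/def2-SVP in the gas phase. The blind forecast of -26.0 kcal/mol for the reaction energy in electronic energy between the reactant and the product, each at its lowest located minimum at ωB97M-V/def2-TZVP//B3LYP-D3(BJ)/def2-SVP in the gas phase lies 5.5 kcal/mol under the calculated value. The path has a reaction energy of -18.9 kcal/mol in electronic energy between the minima at the two ends of the path at ωB97M-V/def2-TZVP//B3LYP-D3(BJ)/def2-SVP in the gas phase. The geometry's own level yields a reaction energy of -27.5 kcal/mol in electronic energy between the minima at the two ends of the path at B3LYP-D3(BJ)/def2-SVP in the gas phase.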